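Two bonds have to be made in `[CH2:4]=[CH:9][CH:8]=[CH2:2].CSC1=CC(=O)[CH:7]=[CH:3]C1=O>>CSC1=CC(=O)[C@H:7]2[CH2:4][CH:9]=[CH:8][CH2:2][C@H:3]2C1=O`: C4-C7 and C2-C3. Nothing in the drawing breaks outright. C4-C9 and C8-C2 each drop to a single bond, C9-C8 rises to a double bond, and C7-C3 drops to a single bond. The methylthio group and the two ring carbonyls stay as drawn, and a new six-membered ring of carbon closes onto the old one. The step drawn here, read from left to right, is a Diels-Alder reaction. The calculated transition state is endo, and its reacting atoms form a ring of six.

Before I plan around this step, I want its barrier. But which barrier? What kind of energy do I read, and from what starting point do I count? How far apart do the answers lie?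

The level is ωB97M-V/def2-TZVP//B3LYP-D3(BJ)/def2-SVP in the gas phase, the energies are given in electronic energy and a barrier is counted from the separated molecules, unless something else is named. The climb to the saddle point is a barrier that comes to 12.8 kcal/mol above the separated molecules, in electronic energy at ωB97M-V/def2-TZVP//B3LYP-D3(BJ)/def2-SVP in the gas phase.

Now I go through the kinds of energy in turn, starting from that bare electronic number. Next in line stands a barrier that comes to 14.8 kcal/mol above the separated molecules, in electronic energy with zero-point energy at ωB97M-V/def2-TZVP//B3LYP-D3(BJ)/def2-SVP in the gas phase. The enthalpy of activation is the heat that has to be put in, at constant pressure, to take the starting material up to the transition state. For this step the calculation has a barrier that comes to 13.9 kcal/mol above the separated molecules, in enthalpy at ωB97M-V/def2-TZVP//B3LYP-D3(BJ)/def2-SVP in the gas phase. Then comes a barrier that comes to 27.8 kcal/mol above the separated molecules, in free energy (harmonic, 1 atm) at ωB97M-V/def2-TZVP//B3LYP-D3(BJ)/def2-SVP in the gas phase. The treatment of the low modes brings a barrier that comes to 28.3 kcal/mol above the separated molecules, in free energy (low modes after Grimme, 1 atm) at ωB97M-V/def2-TZVP//B3LYP-D3(BJ)/def2-SVP in the gas phase. The standard state is the remaining switch, and with it we reach a barrier that comes to 26.0 kcal/mol above the separated molecules, in free energy (harmonic, 1 M) at ωB97M-V/def2-TZVP//B3LYP-D3(BJ)/def2-SVP in the gas phase. With both switches in place, the step shows a barrier that comes to 26.4 kcal/mol above the separated molecules, in free energy (low modes after Grimme, 1 M) at ωB97M-V/def2-TZVP//B3LYP-D3(BJ)/def2-SVP in the gas phase. The move from electronic to free energy can also be read as a shift. At B3LYP-D3(BJ)/def2-SVP in the gas phase, free energy (harmonic, 1 M) in place of electronic energy raises the barrier, counted from the separated molecules, by 13.2 kcal/mol.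

So far every count has begun at the separated molecules. What happens if it begins at the complex that the two partners form? The climb then comes out as a barrier that comes to 15.7 kcal/mol above the complex of the two partners, in electronic energy at ωB97M-V/def2-TZVP//B3LYP-D3(BJ)/def2-SVP in the gas phase. Beside it stands a barrier that comes to 19.5 kcal/mol above the complex of the two partners, in free energy (harmonic, 1 M) at ωB97M-V/def2-TZVP//B3LYP-D3(BJ)/def2-SVP in the gas phase. How far apart do the two zeros lie? Counted from the complex of the two partners the barrier in electronic energy at B3LYP-D3(BJ)/def2-SVP in the gas phase is 5.3 kcal/mol higher than counted from the separated molecules. The depth of the complex is no sharp number here: in a double-zeta basis close partners borrow each other's basis functions, and that lowers both the complex and the transition state by a few kcal/mol against the separated molecules.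

Where does the step lead? The path has a reaction energy that comes to -38.0 kcal/mol between the minima at the two ends of the path, in electronic energy at B3LYP-D3(BJ)/def2-SVP in the gas phase. The step ends with a reaction energy that comes to -42.0 kcal/mol between the minima at the two ends of the path, in electronic energy at ωB97M-V/def2-TZVP//B3LYP-D3(BJ)/def2-SVP in the gas phase.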